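I start with what is drawn. The reactant is `C#CC(C)(C)N=C=O`, with labels `C#[C:2][C:1](C)(C)[N:4]=[C:8]=O`. C1 is a quaternary carbon. It bears two methyl groups, the ethynyl group through C2, and the nitrogen N4. N4 is doubly bonded to C8, and C8 carries a doubly bonded oxygen. C2 is one end of a triple bond whose other carbon bears a hydrogen.

The product is `C#[C:2][C:8](=O)[N:4]=[C:1](C)C`. I compare the two drawings atom by atom. C8-C2 forms. C1-C2 breaks. C1-N4 rises to a double bond. C8-N4 drops to a single bond. The ethynyl group moves from one carbon neighbour of N4 to the other. N4 keeps both carbon neighbours. The reacting atoms C1, N4, C8 and C2 make a ring of four atoms at the saddle point.

What would one say with the drawings alone? The forecaster reasoned that C8 should accept a nucleophilic partner readily, since it carries both the oxygen and the nitrogen. It reasoned that C2 could reach toward C8 while still attached to C1. The forecaster expected the new bond to grow before the old one stretched. It thought that everything would happen in a single stage. The forecaster pictured the saddle point as central on the way. It argued that a shift through a ring of four atoms should be costly, since a carbon-carbon single bond would have to be cut. Even so, the forecaster expected the electrophilic carbon and the willing migrating group to keep the cost in bounds.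

Now I walk the path. I need conventions before any value. For the energies: energies are given in electronic energy at B3LYP-D3(BJ)/def2-SVP in the gas phase, unless something else is named, and a barrier is counted from the minimum at the reactant end of the path. For the bonds: by bond order is meant the Wiberg bond order in the IAO basis.

I look at C2 and its two carbon partners near the start of the stretch. In the calculation, 5% into the stretch of the path in which the bonds change, the electronic energy at B3LYP-D3(BJ)/def2-SVP in the gas phase stands at 27.1 kcal/mol above the minimum at the reactant end of the path; C8-C2 is 2.13 Å long (bond order 0.09), C1-C2 is 1.56 Å long (0.96).

Next I want the top of the profile. Where do the same two contacts stand there? At the summit, 57% into that stretch the energy stands at 69.9 kcal/mol; C8-C2 is 1.71 Å long (bond order 0.64), C1-C2 is 1.93 Å long (0.41).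

How many stages does the profile have? The blind forecast that the path would run in one stage holds: the path has a single stage.

On the location of the saddle point: the forecast that the transition state would be central does not hold: judged by how far the bond changes have come, the transition state is late.

Which of the two contacts of C2 changes ahead of the other? Turning to the sequence, the forecast that C8-C2 would change before C1-C2 along the path stays open: the calculation does not settle it.

That leaves the height. The path's own level yields a barrier of 69.9 kcal/mol in electronic energy above the minimum at the reactant end of the path at B3LYP-D3(BJ)/def2-SVP in the gas phase. A single-point energy on the same geometries comes out as a barrier of 70.6 kcal/mol in electronic energy above the minimum at the reactant end of the path at ωB97M-V/def2-TZVP//B3LYP-D3(BJ)/def2-SVP in the gas phase. As for the height, the blind forecast of 38.0 kcal/mol for the barrier in electronic energy above the minimum at the reactant end of the path at B3LYP-D3(BJ)/def2-SVP in the gas phase was 31.9 kcal/mol too low.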